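Look at the bonds that have to be made and broken in `COC[C@@H:8]1[C:3](=O)[C:5](OC)=[C:2]1OC>>COC/[CH:8]=[C:2](/OC)[C:5](OC)=[C:3]=O`. The step drawn here, read from left to right, is an electrocyclic ring opening of a cyclobutenone to a vinylketene.

What do you have to break? One bond: C3-C8, the single bond between the carbonyl carbon and the saturated ring carbon. And what do you have to make? Go round the skeleton and you will find no new connection between atoms, because the other three changes are changes of order between atoms that are already joined.

Now take the reactant atom by atom. You have a four-membered ring of C2, C5, C3 and C8. C3 carries the carbonyl oxygen and is bonded to C5 and C8. C5 and C2 share the double bond of the ring, and each bears a methoxy group. C8 is the one saturated ring carbon: it bears a hydrogen and a methoxymethyl group, and it is a stereocentre as drawn.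

What happens at each bond? C3-C8 breaks, and the ring opens. C3-C5 rises to a double bond. C5-C2 drops to a single bond. C2-C8 rises to a double bond.

Which groups does the reaction leave in place? All of them: the methoxy groups remain on C5 and C2, and the hydrogen and the methoxymethyl group remain on C8.

So what is new in the product? It is an open chain. C3 now bears two double bonds, one to its oxygen and one to C5, and that is the ketene end. C8 is now an alkene carbon, drawn with its methoxymethyl group trans to the methoxy group on C2.

Both barriers count from the reactant at its lowest located minimum, at B3LYP-D3(BJ)/def2-SVP in the gas phase, with geometries and harmonic frequencies of that level; in this class one molecule passes through the saddle point. Vibrations keep half a quantum each even at absolute zero: the zero-point energy; its change on the way to the saddle point goes into the barrier. The barrier goes from 28.8 kcal/mol in electronic energy to 27.3 kcal/mol with zero-point energy: by -1.5 kcal/mol. Four in five of 606 counted reactions of the class show a correction from -1.9 kcal/mol to -1.5 kcal/mol, median -1.7 kcal/mol. Taking 1.7 kcal/mol off the electronic barrier of each of these reactions gave the one with zero-point energy to within 0.2 kcal/mol in at least four cases in five: the margin to keep. Here: 27.1 kcal/mol with the median correction, 27.3 kcal/mol by the calculation: 0.2 kcal/mol apart, inside the margin.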